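Let us put the step on the board: `C1(c2ccccc2C(=O)C(CC[C@H](C)[C:3]([O-:2])=O)=C1C)=O.[CH3:5][Cl:9]>>[C@@H](CCC1=C(C)C(=O)c2c(C1=O)cccc2)(C)[C:3](=O)[O:2][CH3:5].[Cl-:9]`. We read the left side group by group. O2 bears the formal negative charge and sits on C3, the carboxylate carbon. C3 is joined to a carbon that carries a methyl group and one hydrogen, and from there two methylene groups lead to a six-membered ring with two carbonyl groups, fused to a benzene ring. The other reacting atom, C5, carries three hydrogens and Cl9. Comparing the two sides of the arrow, we see that O2-C5 forms and C5-Cl9 breaks, and a chloride ion stands on the right.

The drawing shows a displacement of halide from an alkyl halide by a carboxylate.

How high is the barrier of this step? And when we say "the barrier", which kind of energy do we mean, and what is our zero? We need a convention before we write any figure: the measure is gas-phase electronic energy, from the separated molecules, except where stated. OrbMol v2 (a neural network potential) produced both energies and geometries. For this saddle point we write down a barrier that comes to 2.9 kcal/mol in electronic energy above the separate molecules. One starting conformer lies behind the barrier.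

Now we turn from the bare electronic energy to free energy. The treatment of low modes after Grimme gives each vibration an entropy between that of a harmonic oscillator and that of a free rotor, closer to the rotor the softer the vibration, while zero-point energy and enthalpy stay harmonic. The barrier measured from the separated molecules goes up by 12.6 kcal/mol when free energy (Grimme's treatment of low modes, 298 K, 1 atm) takes the place of electronic energy. On the board we now have a barrier that comes to 15.5 kcal/mol in free energy above the isolated molecules.

Next, where do we begin the count: at the two separated molecules, or at the two partners once they have come into contact? Counting from the complex of both partners instead of the isolated molecules adds 13.0 kcal/mol to the electronic barrier. Written out, this second count is a barrier that comes to 15.9 kcal/mol in electronic energy above the two partners' complex. Its free-energy counterpart is a barrier that comes to 17.2 kcal/mol in free energy above the complex of the two partners. The potential imitates ωB97M-V with def2-TZVPD.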